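How high is the barrier when this fluorinated diene meets this aldehyde, and how far does that number differ from one level of theory to another?

Let us begin with the drawn structures. The diene `F/[CH:2]=[CH:5]/[CH:3]=[CH2:9]` carries a fluorine on C2, at one end of its four-carbon chain, and its other end, C9, is a methylene group. In `COC(OC)[CH:7]=[O:6]`, aldehyde carbon C7 is double-bonded to O6 and bears the dimethoxymethyl group. The whole step is `F/[CH:2]=[CH:5]/[CH:3]=[CH2:9].COC(OC)[CH:7]=[O:6]>>COC(OC)[C@H:7]1[CH2:9][CH:3]=[CH:5][C@@H:2](F)[O:6]1`.

The step drawn here, read from left to right, is a hetero-Diels-Alder reaction of a diene with a heterodienophile.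

Now read across the arrow. C9-C7 forms and C2-O6 forms. C9-C3, C5-C2 and C7-O6 each drop to a single bond, and C3-C5 rises to a double bond. The product is a ring of six atoms, with the fluorine on C2 beside ring oxygen O6 and the dimethoxymethyl group on C7.

The saddle point of this step is endo, with dimethoxymethyl as the reference group, and there the reacting atoms form a ring of six atoms. It was optimised at B3LYP-D3(BJ)/def2-SVP, together with the minima on both sides. Every other level below is a single point on those structures. So two questions are open: how high is the barrier at the level of the optimisation, and what does each other level give?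

the setting, unless another is named: electronic energy, B3LYP-D3(BJ)/def2-SVP, the gas phase, with a barrier measured from the separated molecules. For this step the calculation gives a barrier of 10.7 kcal/mol above the separated molecules, in electronic energy at B3LYP-D3(BJ)/def2-SVP in the gas phase. Across the whole step it finds a reaction energy that comes to -37.5 kcal/mol between the separate, relaxed molecules of the two sides, in electronic energy at B3LYP-D3(BJ)/def2-SVP in the gas phase.

Take the same functional with another basis set next. On those geometries the calculation yields a barrier of 16.6 kcal/mol above the separated molecules, in electronic energy at B3LYP-D3(BJ)/def2-TZVP//B3LYP-D3(BJ)/def2-SVP in the gas phase. For the two sides of the arrow it yields a reaction energy that comes to -28.5 kcal/mol between the separate, relaxed molecules of the two sides, in electronic energy at B3LYP-D3(BJ)/def2-TZVP//B3LYP-D3(BJ)/def2-SVP in the gas phase. From B3LYP-D3(BJ)/def2-SVP to B3LYP-D3(BJ)/def2-TZVP//B3LYP-D3(BJ)/def2-SVP the barrier, counted from the separated molecules, rises by 5.9 kcal/mol; both barriers are in electronic energy in the gas phase.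

What about a level whose name differs in both functional and basis set? The calculation arrives at a barrier of 19.7 kcal/mol above the separated molecules, in electronic energy at B3LYP/6-31G(d)//B3LYP-D3(BJ)/def2-SVP in the gas phase. The two sides stand at a reaction energy that comes to -29.0 kcal/mol between the separate, relaxed molecules of the two sides, in electronic energy at B3LYP/6-31G(d)//B3LYP-D3(BJ)/def2-SVP in the gas phase. From B3LYP-D3(BJ)/def2-SVP to B3LYP/6-31G(d)//B3LYP-D3(BJ)/def2-SVP the barrier, counted from the separated molecules, rises by 9.0 kcal/mol; both barriers are in electronic energy in the gas phase.

Two other functionals remain, each with its own basis set. With ωB97M-V/def2-TZVP, the saddle point lies at a barrier of 17.1 kcal/mol above the separated molecules, in electronic energy at ωB97M-V/def2-TZVP//B3LYP-D3(BJ)/def2-SVP in the gas phase. The overall step comes with a reaction energy that comes to -37.3 kcal/mol between the separate, relaxed molecules of the two sides, in electronic energy at ωB97M-V/def2-TZVP//B3LYP-D3(BJ)/def2-SVP in the gas phase. From B3LYP-D3(BJ)/def2-SVP to ωB97M-V/def2-TZVP//B3LYP-D3(BJ)/def2-SVP the barrier, counted from the separated molecules, rises by 6.4 kcal/mol; both barriers are in electronic energy in the gas phase.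

The last of them, ωB97X-D/6-311+G(d,p), gives on the same geometries a barrier of 17.3 kcal/mol above the separated molecules, in electronic energy at ωB97X-D/6-311+G(d,p)//B3LYP-D3(BJ)/def2-SVP in the gas phase. The overall step there has a reaction energy that comes to -36.2 kcal/mol between the separate, relaxed molecules of the two sides, in electronic energy at ωB97X-D/6-311+G(d,p)//B3LYP-D3(BJ)/def2-SVP in the gas phase. From B3LYP-D3(BJ)/def2-SVP to ωB97X-D/6-311+G(d,p)//B3LYP-D3(BJ)/def2-SVP the barrier, counted from the separated molecules, rises by 6.6 kcal/mol; both barriers are in electronic energy in the gas phase.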